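`COC(=O)[N-:7][N+:2](C)=[CH2:5].CS[C:9]#[CH:1]>>COC(=O)[N:7]1[N:2](C)[CH2:5][CH:1]=[C:9]1SC`

`COC(=O)[N-:7][N+:2](C)=[CH2:5].C[C:9]#[CH:1]>>COC(=O)[N:7]1[N:2](C)[CH2:5][CH:1]=[C:9]1C`

One class holds both reactions shown: taken from left to right as drawn, either one is a 1,3-dipolar cycloaddition of an azomethine imine to an alkyne.

One group separates the two reactions: the methylthio member has a methylthio group on C9 where the methyl member has a methyl group. On the left-hand side of each stand two molecules. One, common to both members, is the azomethine imine `COC(=O)[N-:7][N+:2](C)=[CH2:5]`: N7 bears the negative formal charge and a methoxycarbonyl group, N2 bears the positive formal charge and a methyl group, and N2 is double-bonded to the methylene carbon C5. The other is a terminal alkyne, `CS[C:9]#[CH:1]` in the methylthio member and `C[C:9]#[CH:1]` in the methyl member, with its triple bond between C1, which carries hydrogen, and C9. The right-hand side of each is one molecule, `COC(=O)[N:7]1[N:2](C)[CH2:5][CH:1]=[C:9]1SC` and `COC(=O)[N:7]1[N:2](C)[CH2:5][CH:1]=[C:9]1C` respectively, and it contains a five-membered ring. Two bonds form, C5-C1 and N7-C9, and these close the ring. C5-N2 drops to a single bond, C1-C9 drops to a double bond, and both formal charges are gone. The changed group stands directly on C9, an atom whose bonds change: on the left at the alkyne end, bonded through a triple bond to C1; on the right on a ring carbon, bonded to N7 and double-bonded to C1.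

Neither the level nor the medium changes: each number is a reaction energy at B3LYP-D3(BJ)/def2-SVP in the gas phase; lower means more negative or less positive, and a lower member is named only where the two differ by more than 1.0 kcal/mol; structures are not part of the comparison: reactants and products are those of B3LYP-D3(BJ)/def2-SVP, and so are the harmonic frequencies; a reaction energy is, for both members, the difference between the separate, relaxed molecules of the two sides, left-hand side subtracted from right-hand side; the conditions behind a free energy are an ideal gas at 1 atm for each molecule, and 298.15 K; two molecules end as one in both reactions: translation and rotation are given up for vibration, a loss of entropy that the free energy counts and the electronic energy does not.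

The methylthio member's reaction energy in electronic energy amounts to -67.0 kcal/mol, the methyl member's to -67.7 kcal/mol: a difference of 0.7 kcal/mol, too close to call.

In free energy the methylthio member shows a reaction energy of -48.8 kcal/mol, the methyl member one of -50.4 kcal/mol, so that the methyl member lies 1.6 kcal/mol lower.

The methyl member's reaction energy less the methylthio member's equals the energy of an exchange on paper, in which the methyl member's reaction runs forwards and the methylthio member's backwards.

As the kind of energy changes, the methylthio member's reaction energy shifts by +18.2 kcal/mol, the methyl member's by +17.3 kcal/mol; with its sign, the difference is -0.7 kcal/mol before and -1.6 kcal/mol after the change, 0.9 kcal/mol apart.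

From 257 reactions of this class 263 pairs were formed and counted: the median shift of a reaction energy is 18.0 kcal/mol in size, the median change of a difference 0.5 kcal/mol; eight in ten differences change by 1.0 kcal/mol or less; 197 pairs can be ranked in electronic energy, and in free energy the ranking is unchanged in 194, reversed in none and lost, as too close, in 3; this pair was itself counted for the class.

For a pair of the class that was not counted, estimate the difference in free energy by the one in electronic energy; eight times out of ten the two lie within 1.0 kcal/mol; in 194 of the 197 ranked pairs the lower member stays the same; one reaction energy alone shifts by 18.0 kcal/mol in the median, at least double the 0.5 kcal/mol of a difference; agreement between the two settings is counted; the accuracy of the harmonic treatment is a separate matter.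

This pair's own difference changes by 0.9 kcal/mol between the two settings, within the rule's 1.0 kcal/mol; no ranking can be given in electronic energy; in free energy the methyl member is the lower.

How often such an estimate holds was counted on some computed cases of the class; for further cases it may hold less often.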